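`Fc1ccc(-[c:1]2[n:8][n:9][n:7](-c3ccccc3)[n:6]2)cc1`

In the ring drawn below, carbon C1 carries a para-fluorophenyl group and nitrogen N7 carries a phenyl group, and these two aryl groups are the sole substituents on the ring: `Fc1ccc(-[c:1]2[n:8][n:9][n:7](-c3ccccc3)[n:6]2)cc1>>Fc1ccc([C:1]#[N+:6][N-:7]c2ccccc2)cc1.[N:8]#[N:9]`. The step drawn here, read from left to right, is a loss of dinitrogen from a 2,5-disubstituted tetrazole to a nitrile imine. The reactant is a single five-membered ring of one carbon and four nitrogens. Going round it from the carbon, the atoms run C1, N8, N9, N7, N6, and N6 closes the ring back onto C1. N6, N8 and N9 are bare ring nitrogens that carry no substituent. C1 is flanked by N6 and N8, and N7 by N6 and N9, so the two substituted ring atoms both stand next to N6 and are separated by that one atom. The aryl ring on C1 holds its fluorine at the para position relative to C1, and the phenyl ring on N7 bears no further group. Two bonds of the ring break: C1-N8 and N7-N9. These two bonds flank the pair N8 and N9, which leaves the ring as a molecule of dinitrogen, with N9-N8 drawn as a triple bond. No bond forms between atoms that were apart in the reactant: each pair of atoms bonded in the products was already bonded in the ring. The ring is gone from the product that keeps both aryl groups, an open chain in which C1-N6 is drawn as a triple bond. N6 there carries a formal positive charge, and N7, still bearing its phenyl group, carries a formal negative charge. Geometries from B3LYP-D3(BJ)/def2-SVP; on them electronic energies in the gas phase, barriers from the reactant at its lowest located minimum. This step's barrier reads 46.1 kcal/mol at M06-2X/def2-TZVP and 47.7 kcal/mol at ωB97M-V/def2-TZVP, a move by +1.6 kcal/mol. The 171 steps of its class computed alike show +1.3 kcal/mol in the median for that change, eight of ten between +0.7 kcal/mol and +1.8 kcal/mol: this step lies inside that span. What to allow for on a next step of this class computed alike: 0.6 kcal/mol around the barrier at M06-2X/def2-TZVP with the class's median added, as in eight of ten or more of these steps. For this step the sum is 47.4 kcal/mol and the barrier at ωB97M-V/def2-TZVP 47.7 kcal/mol: 0.3 kcal/mol apart, within the allowance; taken as it is, the barrier at M06-2X/def2-TZVP misses that at ωB97M-V/def2-TZVP by 1.6 kcal/mol; this step is one of the 171 steps counted.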